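In `CC(=O)O[C@@H:8](C)[C:3](=O)[CH:9]=[N+:2]=[N-:6]` the carbonyl carbon C3 has two carbon neighbours. On one side stands C8, which carries an acetoxy group, a methyl group and a hydrogen. On the other stands C9, which carries a hydrogen and the diazo unit, with a formal plus charge on N2 and a formal minus charge on N6.

The step is `CC(=O)O[C@@H:8](C)[C:3](=O)[CH:9]=[N+:2]=[N-:6]>>CC(=O)O[C@@H:8](C)[CH:9]=[C:3]=O.[N:2]#[N:6]`. C8-C9 forms, C8-C3 breaks and C9-N2 breaks, while C3-C9 rises to a double bond and N2-N6 to a triple bond. Dinitrogen leaves, and the ketene `CC(=O)O[C@@H](C)C=C=O` remains.

How high is the saddle point of this step? Energies are given in electronic energy at ωB97M-V/def2-TZVP//B3LYP-D3(BJ)/def2-SVP in the gas phase, unless something else is named, and a barrier is counted from the reactant at its lowest located minimum. For this rearrangement the calculation gives a 39.7 kcal/mol barrier in electronic energy above the reactant at its lowest located minimum at ωB97M-V/def2-TZVP//B3LYP-D3(BJ)/def2-SVP in the gas phase.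

What does the vibrational zero point do to that figure? Next comes a 35.4 kcal/mol barrier in electronic energy with zero-point energy above the reactant at its lowest located minimum at ωB97M-V/def2-TZVP//B3LYP-D3(BJ)/def2-SVP in the gas phase.

Which number belongs to the enthalpy? For the loss of dinitrogen from this molecule it is a 36.4 kcal/mol barrier in enthalpy above the reactant at its lowest located minimum at ωB97M-V/def2-TZVP//B3LYP-D3(BJ)/def2-SVP in the gas phase.

And the free energy, with every vibration treated as harmonic? Here the step has a 33.6 kcal/mol barrier in free energy (harmonic, 1 atm) above the reactant at its lowest located minimum at ωB97M-V/def2-TZVP//B3LYP-D3(BJ)/def2-SVP in the gas phase.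

What changes when the soft vibrations are handled differently? The treatment of low modes after Grimme gives each vibration an entropy between that of a harmonic oscillator and that of a free rotor, closer to the rotor the softer the vibration, while zero-point energy and enthalpy stay harmonic. With this treatment the step has a 34.3 kcal/mol barrier in free energy (low modes after Grimme, 1 atm) above the reactant at its lowest located minimum at ωB97M-V/def2-TZVP//B3LYP-D3(BJ)/def2-SVP in the gas phase.

What does the choice of standard state do? For the harmonic treatment, the saddle point carries a 33.6 kcal/mol barrier in free energy (harmonic, 1 M) above the reactant at its lowest located minimum at ωB97M-V/def2-TZVP//B3LYP-D3(BJ)/def2-SVP in the gas phase. For the treatment of low modes, it carries a 34.3 kcal/mol barrier in free energy (low modes after Grimme, 1 M) above the reactant at its lowest located minimum at ωB97M-V/def2-TZVP//B3LYP-D3(BJ)/def2-SVP in the gas phase.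

One question remains: what do other density functionals give on the unchanged geometries? Side by side, the barrier in electronic energy above the reactant at its lowest located minimum in the gas phase, always with the saddle point and the minima on both sides as optimised at B3LYP-D3(BJ)/def2-SVP, comes to 49.4 kcal/mol at B3LYP-D3(BJ)/def2-SVP, 43.0 kcal/mol at M06-2X/def2-TZVP, 54.7 kcal/mol at PBE0-D3(BJ)/def2-SVP and 39.7 kcal/mol at ωB97M-V/def2-TZVP. Measured against the functional of the geometries, going from B3LYP-D3(BJ)/def2-SVP to M06-2X/def2-TZVP//B3LYP-D3(BJ)/def2-SVP, in electronic energy in the gas phase, lowers the barrier, counted from the reactant at its lowest located minimum, by 6.3 kcal/mol. For the remaining comparison, going from B3LYP-D3(BJ)/def2-SVP to PBE0-D3(BJ)/def2-SVP//B3LYP-D3(BJ)/def2-SVP, in electronic energy in the gas phase, raises the barrier, counted from the reactant at its lowest located minimum, by 5.4 kcal/mol.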